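`C=[C:1](C/[N:5]=[C:8](/C)O)[NH2:6]`

An amino group and a methylene end sit on C1, and a methyl group and a hydroxyl group sit on C8: `C=[C:1](C/[N:5]=[C:8](/C)O)[NH2:6]>>C=[C:1]1C[N:5]1[C:8](C)(O)[NH2:6]`. The steps classed with this one are steps that start from one molecule, taken from a public data set and computed anew; they share one pattern of bonds with it: two carbon-nitrogen bonds form, a carbon-nitrogen bond breaks and a carbon-nitrogen double bond becomes a single bond. The class takes in which changing bonds share an atom and leaves out all else in a structure; in size the members go up to 10 non-hydrogen atoms. The reactant `C=[C:1]([NH2:6])C/[N:5]=[C:8](/C)O` is an open chain. C1 carries its amino nitrogen, N6, by a single bond, carries the methylene end by a double bond, and is tied to N5 through a methylene link, a carbon with two hydrogens. N5 bears no hydrogen and is double-bonded to C8. The amino nitrogen N6 changes its carbon: C1-N6 breaks and C8-N6 forms. N5 takes on C1 as a new partner in the same step: C1-N5 forms, and C8-N5 drops to a single bond. At the saddle point the reacting atoms C1, N5, C8 and N6 form a ring of four atoms. The product `C=[C:1]1C[N:5]1[C:8](C)([NH2:6])O` has a new ring of three atoms, made of C1, N5 and the methylene link. C1 now bears the two ring bonds and the methylene end, N5 has three single bonds, and C8 has four: to N5, to N6, to the methyl group and to the hydroxyl group. Both barriers count from the minimum at the reactant end of the path, at B3LYP-D3(BJ)/def2-SVP in the gas phase, with geometries and harmonic frequencies of that level; in this class one molecule passes through the saddle point. To the electronic barrier is added the change in zero-point energy, the energy that a molecule's vibrations keep even at absolute zero. -1.7 kcal/mol: that is the correction of this step, whose barrier is 83.1 kcal/mol in electronic energy and 81.4 kcal/mol with zero-point energy. Four in five of 97 counted steps of the class show a correction from -3.4 kcal/mol to -1.0 kcal/mol, median -1.9 kcal/mol; this step's correction lies inside that range. With 1.9 kcal/mol taken off, the electronic barrier met the barrier with zero-point energy within 1.5 kcal/mol in at least four of five counted steps; the same serves for a further step of the class. On this step the rule predicts 81.2 kcal/mol, the calculation finds 81.4 kcal/mol, 0.2 kcal/mol away, inside the margin.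

How often such an estimate holds was counted on some computed cases of the class; for further cases it may hold less often.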